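Take `C[S@+:4]([CH2-:9])[CH2:3]/[CH:6]=[CH:5]/C>>C[S:4][CH2:9][C@H:5](C)[CH:6]=[CH2:3]`: C5-C9 has to be made and C3-S4 has to be broken. The step drawn here, read from left to right, is a [2,3]-sigmatropic rearrangement of an allylic sulfonium or ammonium ylide.

The starting molecule is a small open chain with no ring in it. Sulfur S4 carries three carbon groups: a methyl group, the methylene C9 and the allylic methylene C3. As drawn, S4 has the formal positive charge and C9 the formal negative one, on neighbouring atoms, so the molecule is neutral overall. With three different carbon groups on it, S4 is drawn as a stereocentre. From C3 the chain runs to C6, and C6 is double-bonded to C5. C5 carries a methyl group and one hydrogen, C6 carries one hydrogen, and the double bond is drawn trans, with C3 and that methyl group on opposite sides.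

The new bond joins the carbanion carbon C9 to C5, the alkene carbon that bears the methyl group, at the other end of the allyl unit from C3. C3-S4 breaks, so the allyl unit lets go of sulfur at C3 and is held through C5 instead. C5-C6 drops to a single bond and C6-C3 rises to a double bond. Between C9 and S4 the drawing has a single line on both sides. At the saddle point the reacting atoms C3, S4, C9, C5 and C6 form a ring of five atoms.

The product carries no formal charges: S4 is now a plain sulfide sulfur bearing the methyl group and C9, C5 is a new stereocentre, and C6 and C3 make a terminal vinyl group.

Counted from the reactant at its lowest located minimum: electronic energies, gas phase, geometries from B3LYP-D3(BJ)/def2-SVP throughout. From M06-2X/def2-TZVP to ωB97M-V/def2-TZVP this step's barrier goes from 5.3 kcal/mol to 6.0 kcal/mol: by +0.7 kcal/mol. Eight of ten of the 31 steps of its class computed alike show a move between +0.5 kcal/mol and +1.5 kcal/mol, with a median of +1.0 kcal/mol: this step lies inside that span. A next step of this class computed alike: its barrier at M06-2X/def2-TZVP plus the class's median, give or take 0.5 kcal/mol, is what to expect at ωB97M-V/def2-TZVP: it held in eight of ten or more of these steps. This step's own sum, 6.3 kcal/mol, misses its barrier at ωB97M-V/def2-TZVP by 0.3 kcal/mol: within the allowance; taken as it is, the barrier at M06-2X/def2-TZVP misses that at ωB97M-V/def2-TZVP by 0.7 kcal/mol; this step is itself among the 31 steps counted.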